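Notes to self on a small ring with a fork in it. Start with `C[C@:2]1([CH:3]=O)[CH:4]=[CH:1][CH:6]=[C:5]1F`, drawn as a five-membered carbon ring. C2 is the one ring carbon with no double bond, and it carries two groups: a methyl and a formyl whose carbon is C3. Its ring neighbours are C4 and C5. C4 has only a hydrogen on it, while C5 has the fluorine. C4 is double-bonded to C1, C5 is double-bonded to C6, and C1 and C6 are joined by a single bond. So the ring holds a diene, and both of its ends, C4 and C5, are bonded to the carbon that carries the formyl group.

The formyl group can move from C2 to either neighbour. Both paths break C3-C2, and they differ in the bond that forms. One path is the shift onto the substituted carbon, `C[C@:2]1([CH:3]=O)[CH:4]=[CH:1][CH:6]=[C:5]1F>>C[C:2]1=[CH:4][CH:1]=[CH:6][C@@:5]1(F)[CH:3]=O`. Here C3-C5 forms and C3-C2 breaks, and C5 ends up holding both the fluorine and the formyl group. In the drawn product C2-C4 and C6-C1 each rise to a double bond, while C5-C6 and C1-C4 each drop to a single bond. The other path is the shift away from the group, `C[C@@:2]1([CH:3]=O)[CH:4]=[CH:1][CH:6]=[C:5]1F>>C[C:2]1=[C:5](F)[CH:6]=[CH:1][C@H:4]1[CH:3]=O`. Here C3-C4 forms and C3-C2 breaks, and the fluorine stays on C5, now double-bonded to C2. C2-C5 and C1-C6 each rise to a double bond, while C4-C1 and C6-C5 each drop to a single bond. In both products the methyl stays on C2. The reactants drawn for the two paths are mirror images, but either enantiomer can take either path.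

What should the fluorine do to this choice? The forecaster reasoned that the fluorine lone pair would feed density into the diene. It reasoned that C6 and C4 would receive that density and that C5 would be left comparatively poor. The forecaster thought that the migrating formyl carbon would behave as an electrophilic centre and would prefer the richer end, C4. The forecaster argued that a bridging transition state over C5 would bring the formyl oxygen close to the fluorine, with repulsion between the two electronegative atoms and their bond dipoles. Fluorine on a saturated carbon should help the product of the shift onto C5, but that pull should come late and should only partly reach the barrier. The forecaster expected that the shift away from the group would have the lower barrier, and it guessed a size for the gap as well.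

What follows is electronic energy at ωB97M-V/def2-TZVP on geometries from B3LYP-D3(BJ)/def2-SVP in the gas phase, with each barrier counted from the reactant at its lowest located minimum, wherever nothing else is named. The order of the two barriers: the blind forecast that the shift away from the group path would have the lower barrier holds: the barrier in electronic energy above the reactant at its lowest located minimum at ωB97M-V/def2-TZVP//B3LYP-D3(BJ)/def2-SVP in the gas phase on the shift onto the substituted carbon path, 17.2 kcal/mol, is higher than that on the shift away from the group path, 14.9 kcal/mol. The blind forecast of 2.5 kcal/mol for the gap by which the shift away from the group path would lie below the other, both barriers taken in electronic energy above the reactant at its lowest located minimum at ωB97M-V/def2-TZVP//B3LYP-D3(BJ)/def2-SVP in the gas phase, came out 0.2 kcal/mol too large, which counts as a hit.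

Now the two saddle points, bond by bond. Bond orders are Wiberg bond orders in the IAO basis, at B3LYP-D3(BJ)/def2-SVP. Take the shift onto the substituted carbon to begin with. C3-C5 has covered 44% of the way to its product bond order at the transition state of the shift onto the substituted carbon path, and C3-C2 has covered 57% of the way to its product bond order. On average the two forming and breaking bonds stand at 51% of their change in bond order. The shift away from the group gets the same two questions. C3-C4 has covered 47% of the way to its product bond order at the transition state of the shift away from the group path, and C3-C2 has covered 49% of the way to its product bond order. C3-C2 and C3-C4 are about equally far along at the transition state of the shift away from the group path. On average the two forming and breaking bonds stand at 48% of their change in bond order at the transition state of the shift away from the group path. As for the position of the saddle points along their paths, the transition state is central in both paths.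

Setting the two saddle points side by side, the barrier in electronic energy above the reactant at its lowest located minimum at ωB97M-V/def2-TZVP//B3LYP-D3(BJ)/def2-SVP in the gas phase of the shift away from the group path lies 2.3 kcal/mol below that of the shift onto the substituted carbon path. The shift away from the group path is favoured over the shift onto the substituted carbon path, of the paths computed.

What sets the two transition states apart? Overall progress of the bonds comes up to begin with: the mean share of their change in bond order that the two forming and breaking bonds have made at the transition state of the shift onto the substituted carbon path, 51%, and that at the transition state of the shift away from the group path, 48%, are about the same. For the bond that leaves C2 in both paths, the share of its change in bond order that C3-C2 has made at the transition state of the shift onto the substituted carbon path, 57%, is larger than that at the transition state of the shift away from the group path, 49%. The balance between the forming and the breaking bond comes next: the synchronicity at the transition state of the shift onto the substituted carbon path, 0.88, is smaller than that at the transition state of the shift away from the group path, 0.98. The end points of the two paths enter here: the reaction energy in electronic energy between the reactant and the product, each at its lowest located minimum at ωB97M-V/def2-TZVP//B3LYP-D3(BJ)/def2-SVP in the gas phase on the shift onto the substituted carbon path, 2.1 kcal/mol, is higher than that on the shift away from the group path, -2.5 kcal/mol. At this level, the forecaster's guess that fluorine on a saturated carbon would help the product of the shift onto C5 does not hold. Last for these notes, the barriers from the geometry step: the barrier in electronic energy above the reactant at its lowest located minimum at B3LYP-D3(BJ)/def2-SVP in the gas phase on the shift onto the substituted carbon path, 16.6 kcal/mol, is higher than that on the shift away from the group path, 13.6 kcal/mol.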